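`COC(=O)[C:6]1=[CH:5][C@H:1]2C[C@@H](C)[C@@H:8]1[O:9][C:4]2=O`

C1 carries the carbonyl carbon C4 of a lactone bridge and stands next to C5, one end of the ring double bond. C6, the other end of that double bond, bears the methyl ester group. C8 is bonded to C6 and holds the bridge oxygen O9, and its other ring neighbour carries the methyl group. The bridge of C4 and O9 thus spans C1 and C8 across a six-membered carbocycle.

The step as drawn is `COC(=O)[C:6]1=[CH:5][C@H:1]2C[C@@H](C)[C@@H:8]1[O:9][C:4]2=O>>COC(=O)[C:6]1=[CH:8][C@H](C)C[CH:1]=[CH:5]1.O=[C:4]=[O:9]`. The step drawn here, read from left to right, is a retro-Diels-Alder loss of carbon dioxide from the bicyclic adduct of a 2-pyrone and an alkene.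

Two bonds break, C1-C4 and C8-O9. C1-C5 rises to a double bond, and C6-C8 rises to a double bond. O9-C4 gains double-bond character, and C5-C6 drops to a single bond. The carbocycle remains as a ring with two double bonds and keeps its ester group on C6, while C4 and O9 depart as carbon dioxide.

The saddle point of this step and the minima on both sides were optimised at B3LYP-D3(BJ)/def2-SVP in the gas phase. M06-2X/def2-TZVP and ωB97X-D/def2-SVP enter as single points on those geometries. How high does this saddle point stand at each of the three levels, and how wide is the gap between them? In what comes next, unless the sentence names something else, read every energy as electronic energy at B3LYP-D3(BJ)/def2-SVP in the gas phase and every barrier as measured from the reactant at its lowest located minimum.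

The geometry's own level assigns this saddle point a barrier that comes to 32.7 kcal/mol in electronic energy above the reactant at its lowest located minimum at B3LYP-D3(BJ)/def2-SVP in the gas phase. Single points on the same structures bring a barrier that comes to 39.4 kcal/mol in electronic energy above the reactant at its lowest located minimum at M06-2X/def2-TZVP//B3LYP-D3(BJ)/def2-SVP in the gas phase. The third level returns a barrier that comes to 39.8 kcal/mol in electronic energy above the reactant at its lowest located minimum at ωB97X-D/def2-SVP//B3LYP-D3(BJ)/def2-SVP in the gas phase.

What separates the bicyclic reactant from its two products once each side has relaxed? The geometry's own level assigns the step a reaction energy of -1.7 kcal/mol in electronic energy between the separate, relaxed molecules of the two sides at B3LYP-D3(BJ)/def2-SVP in the gas phase. The next single point brings a reaction energy of -2.3 kcal/mol in electronic energy between the separate, relaxed molecules of the two sides at M06-2X/def2-TZVP//B3LYP-D3(BJ)/def2-SVP in the gas phase. The third level returns a reaction energy of 1.5 kcal/mol in electronic energy between the separate, relaxed molecules of the two sides at ωB97X-D/def2-SVP//B3LYP-D3(BJ)/def2-SVP in the gas phase.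

How large is the step from the geometry's own level to each of the others for this barrier? Going from B3LYP-D3(BJ)/def2-SVP to M06-2X/def2-TZVP//B3LYP-D3(BJ)/def2-SVP, in electronic energy in the gas phase, raises the barrier, counted from the reactant at its lowest located minimum, by 6.7 kcal/mol. Likewise, going from B3LYP-D3(BJ)/def2-SVP to ωB97X-D/def2-SVP//B3LYP-D3(BJ)/def2-SVP, in electronic energy in the gas phase, raises the barrier, counted from the reactant at its lowest located minimum, by 7.1 kcal/mol.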